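In `CC(C)=[C:1]=[O:8].CC(C)[CH:3]=[C:6]=O>>CC(C)=[C:1]1[O:8][C:6](=O)[C@H:3]1C(C)C`, two methyl groups sit on the carbon next to C1, and one isopropyl group and one hydrogen sit on C3. The step drawn here, read from left to right, is a [2+2] cycloaddition of two ketenes to a 4-alkylidene beta-lactone (the diketene type). On the left stand two ketenes. One is dimethylketene, whose central carbon C1 carries a double bond to O8 and a double bond to the carbon bearing the two methyl groups. The other is isopropylketene, whose terminal carbon C3 carries a double bond to the central carbon C6, and C6 carries a double bond to an unlabelled oxygen. On the right stands one molecule, the lactone, which holds a four-membered ring of three carbons and one oxygen. Two bonds are new on this side: C3-C1 forms between the two carbon frameworks, and C6-O8 closes the ring. The C3-C6 bond drops to a single bond, and the C1-O8 bond drops to a single bond. In the product, C1 carries the double bond to the carbon with the two methyl groups outside the ring, and C6 is the carbonyl carbon of the lactone. C3 is a stereocentre, drawn in one configuration. All energies are electronic energies in the gas phase; one set of geometries, optimised at B3LYP-D3(BJ)/def2-SVP, serves both levels; reaction energies are differences between the separate, relaxed molecules of the two sides. This step's reaction energy reads -33.6 kcal/mol at M06-2X/def2-TZVP and -35.8 kcal/mol at ωB97M-V/def2-TZVP, a shift of -2.2 kcal/mol. Among the 134 steps counted for this class, the same change of level shifts the reaction energy by -1.9 kcal/mol in the median, by -2.5 kcal/mol to -1.3 kcal/mol in eight of ten; among those counted, this step lies inside that span. Given a further step of the class, its reaction energy at M06-2X/def2-TZVP less 1.9 kcal/mol stands for the one at ωB97M-V/def2-TZVP, give or take 0.6 kcal/mol, that span's farthest reach from its median; it is the shift's spread that the margin measures: how near either level comes to the true value is another matter. This step by the rule: -33.6 kcal/mol less 1.9 kcal/mol comes to -35.5 kcal/mol; the calculation at ωB97M-V/def2-TZVP has -35.8 kcal/mol, a gap of 0.3 kcal/mol, inside the margin.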